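The forecaster could see the drawn structures, the bonds that change, and the level and medium of the calculation. It could see no energy, no length and no bond order.

What do the structures say? The reactant `N#[C:5][CH:8](N)[C:3](=O)[NH2:6]` carries on C8 a cyano group, an amino group and a primary amide group. The products are `N[CH:8]=[C:3]=O` and `N#[C:5][NH2:6]`. The amide nitrogen N6 leaves the carbonyl carbon C3 and ends on the cyano carbon C5. In bond terms, N6-C5 forms, C3-N6 breaks and C8-C5 breaks. The reacting atoms N6, C3, C8 and C5 form a ring of four atoms at the transition state.

How high should the barrier be? The forecaster reasoned that N6 must bend out of its conjugation with the carbonyl group to reach C5. It reasoned that the linear cyano group would be approached from an awkward direction. Two bonds were thought to be given up for one new bond, so the step was expected to cost energy. The forecaster concluded that a four-centre geometry on top of such a cost should give a barrier above the range of ordinary rearrangements. It thought that the amino group on C8 and the cyano carbon could help the change along, but that this help would leave the basic difficulty in place.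

What should the transition state look like? The forecaster argued that a step which costs energy should have a transition state close to the products. It therefore expected C3-N6 to be stretched a good way toward cleavage, and it expected N6-C5 to be on its way to a bond while still longer than a finished one.

Now the geometry. In the optimised reactant structure the amide bond appears as C3-N6 at 1.36 Å at the reactant end of the path. The saddle point has C3-N6 at 2.04 Å at the transition state. On this distance, the forecast of 2.00 Å for C3-N6 was 0.04 Å too short, which counts as a hit.

The new bond comes next. The located saddle point shows N6-C5 at 1.50 Å, and the path ends with N6-C5 at 1.33 Å at the product end of the path. The blind forecast of 1.75 Å for N6-C5 at the transition state was 0.25 Å too long.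

The bond to the cyano group remains, with C8-C5 at 1.48 Å at the reactant end of the path and then C8-C5 at 1.64 Å at the transition state.

How far has each bond come? A word on the measures: the charges are IAO charges and the bond orders are of Wiberg's kind, in the IAO basis, at B3LYP-D3(BJ)/def2-SVP. By these measures C3-N6 has made 69% of its change in bond order at the transition state, and N6-C5 has made 68% of its change in bond order. For the remaining bond, C8-C5 has made 30% of its change in bond order. The sequence is settled for this bond: along the path C3-N6 changes before C8-C5, and along the path C8-C5 lags behind N6-C5. In the calculation on average the three forming and breaking bonds stand at 56% of their change in bond order at the transition state. As to where the saddle point lies, the blind forecast that the transition state would be late does not hold: the saddle point is central.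

The energies remain. The convention is this: energies are given in electronic energy at M06-2X/def2-TZVP//B3LYP-D3(BJ)/def2-SVP in the gas phase, unless something else is named, and a barrier is counted from the minimum at the reactant end of the path. Between its two ends the step has a reaction energy in electronic energy between the minima at the two ends of the path at M06-2X/def2-TZVP//B3LYP-D3(BJ)/def2-SVP in the gas phase that comes to 41.1 kcal/mol. The climb to the four-membered saddle point comes out as a barrier of 86.6 kcal/mol in electronic energy above the minimum at the reactant end of the path at M06-2X/def2-TZVP//B3LYP-D3(BJ)/def2-SVP in the gas phase. For this height, the blind forecast of 62.0 kcal/mol for the barrier in electronic energy above the minimum at the reactant end of the path at M06-2X/def2-TZVP//B3LYP-D3(BJ)/def2-SVP in the gas phase was 24.6 kcal/mol too low.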